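`C[Si](C)(C)[CH:7]=[N+:5]=[N-:3].C[C:2]1=[CH:8]C(=O)OC1=O`

Let us start with the bonds, class. Two new bonds have to be made: C7-C8 forms, and N3-C2 forms. No bond is broken outright. Look at the two molecules. The first is `C[Si](C)(C)[CH:7]=[N+:5]=[N-:3]`, where C7 carries the trimethylsilyl group and a hydrogen, N5 bears the formal positive charge and the terminal N3 the formal negative one. The second is `C[C:2]1=[CH:8]C(=O)OC1=O`, a cyclic anhydride whose ring double bond joins C2, which carries the methyl group, to C8, which carries a hydrogen.

What else must change when these two ends join? C7-N5 drops to a single bond, and C8-C2 drops to a single bond. The outcome is `C[Si](C)(C)[C@@H:7]1[N:5]=[N:3][C@:2]2(C)C(=O)OC(=O)[C@H:8]12`, in which C7, N5, N3, C2 and C8 are linked in a new ring that shares C2 and C8 with the anhydride ring. At the saddle point the reacting atoms form a ring of five atoms.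

Now you need an energy, and an energy always belongs to a level. The convention first: what follows is electronic energy at B3LYP-D3(BJ)/def2-SVP in the gas phase wherever nothing else is named, with each barrier counted from the separated molecules. The saddle point and the minima on both sides were optimised there, and every other level is a single point on those structures.

How high is the barrier at the geometry's own level? What do the other levels give for the same saddle point? By how much does each one differ from the starting value?

Take the barriers one level after another. For the climb from the two molecules, with the saddle point and the minima on both sides kept as optimised at B3LYP-D3(BJ)/def2-SVP, the barrier in electronic energy above the separated molecules in the gas phase comes to 4.9 kcal/mol at B3LYP-D3(BJ)/def2-SVP, 16.1 kcal/mol at B3LYP/def2-SVP, 9.6 kcal/mol at B3LYP-D3(BJ)/def2-TZVP, 3.9 kcal/mol at PBE0-D3(BJ)/def2-SVP, 8.0 kcal/mol at PBE0-D3(BJ)/def2-TZVP and 10.6 kcal/mol at ωB97M-V/def2-TZVP.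

Next, the reaction energies, beginning where the structures were optimised. The calculation finds a reaction energy of -24.3 kcal/mol in electronic energy between the separate, relaxed molecules of the two sides at B3LYP-D3(BJ)/def2-SVP in the gas phase. Leaving out the dispersion term yields a reaction energy of -13.3 kcal/mol in electronic energy between the separate, relaxed molecules of the two sides at B3LYP/def2-SVP//B3LYP-D3(BJ)/def2-SVP in the gas phase. The triple-zeta single point has a reaction energy of -17.7 kcal/mol in electronic energy between the separate, relaxed molecules of the two sides at B3LYP-D3(BJ)/def2-TZVP//B3LYP-D3(BJ)/def2-SVP in the gas phase. Then come a reaction energy of -31.7 kcal/mol in electronic energy between the separate, relaxed molecules of the two sides at PBE0-D3(BJ)/def2-SVP//B3LYP-D3(BJ)/def2-SVP in the gas phase and a reaction energy of -26.7 kcal/mol in electronic energy between the separate, relaxed molecules of the two sides at PBE0-D3(BJ)/def2-TZVP//B3LYP-D3(BJ)/def2-SVP in the gas phase. The remaining level returns a reaction energy of -28.2 kcal/mol in electronic energy between the separate, relaxed molecules of the two sides at ωB97M-V/def2-TZVP//B3LYP-D3(BJ)/def2-SVP in the gas phase.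

And the shifts in the barrier, in the same order of levels? Going from B3LYP-D3(BJ)/def2-SVP to B3LYP/def2-SVP//B3LYP-D3(BJ)/def2-SVP, in electronic energy in the gas phase, raises the barrier, counted from the separated molecules, by 11.3 kcal/mol. Going from B3LYP-D3(BJ)/def2-SVP to B3LYP-D3(BJ)/def2-TZVP//B3LYP-D3(BJ)/def2-SVP, in electronic energy in the gas phase, raises the barrier, counted from the separated molecules, by 4.7 kcal/mol. Going from B3LYP-D3(BJ)/def2-SVP to PBE0-D3(BJ)/def2-SVP//B3LYP-D3(BJ)/def2-SVP, in electronic energy in the gas phase, moves the barrier, counted from the separated molecules, by 1.0 kcal/mol, which counts as about the same. Going from B3LYP-D3(BJ)/def2-SVP to PBE0-D3(BJ)/def2-TZVP//B3LYP-D3(BJ)/def2-SVP, in electronic energy in the gas phase, raises the barrier, counted from the separated molecules, by 3.2 kcal/mol. Finally, going from B3LYP-D3(BJ)/def2-SVP to ωB97M-V/def2-TZVP//B3LYP-D3(BJ)/def2-SVP, in electronic energy in the gas phase, raises the barrier, counted from the separated molecules, by 5.8 kcal/mol.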